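`C[C@@:8]1(c2ccc([N+](=O)[O-])cc2)[CH2:3][C:1](=O)[O:9]1`

The carbon C8 of `C[C@@:8]1(c2ccc([N+](=O)[O-])cc2)[CH2:3][C:1](=O)[O:9]1` bears a methyl group and a para-nitrophenyl group, and its other two bonds run to the ring oxygen O9 and the ring methylene carbon C3. The step as drawn is `C[C@@:8]1(c2ccc([N+](=O)[O-])cc2)[CH2:3][C:1](=O)[O:9]1>>C[C:8](c1ccc([N+](=O)[O-])cc1)=[O:9].O=[C:1]=[CH2:3]`. The step drawn here, read from left to right, is a [2+2] cycloreversion of a beta-lactone to a ketene and a carbonyl compound.

The reactant is a four-membered ring of the atoms C8, C3, C1 and O9. C1 is the carbonyl carbon of this cyclic ester: it carries a doubly bonded oxygen outside the ring, and its single bonds run to C3 and O9. C3 has two hydrogens and links C1 to C8. C8 is a stereocentre, drawn with a defined configuration. Two bonds break, C3-C8 and O9-C1, and these two stand on opposite edges of the ring. One product, `C[C:8](=[O:9])c1ccc([N+](=O)[O-])cc1`, is para-nitroacetophenone, an aryl methyl ketone. In it, C8 holds the methyl group, the aryl ring and O9, and C8-O9 rises to a double bond. C8 carries no stereo mark in this ketone. The other product, `[CH2:3]=[C:1]=O`, is ketene, in which C3-C1 rises to a double bond. C1 in ketene has two double bonds, one to C3 and one to its oxygen. Neither product contains a bond between two atoms that are unbonded in the reactant: the new bonding on the product side lies in the added double-bond links between atoms already joined in the ring.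

By reaction energy is meant the difference between the separate, relaxed molecules of the two sides; only the level of the energy changes: the geometries are those of B3LYP-D3(BJ)/def2-SVP; electronic energies in the gas phase are used throughout. For this step the calculation gives a reaction energy of 26.2 kcal/mol at B3LYP-D3(BJ)/def2-SVP and of 27.4 kcal/mol at ωB97M-V/def2-TZVP: the reaction energy shifts by +1.2 kcal/mol. Among the 167 steps counted for this class, the shift has a median of +1.3 kcal/mol, eight of ten from 0.0 kcal/mol to +1.8 kcal/mol; among those counted, this step lies inside that span. As to a further step of the class, add 1.3 kcal/mol to the value at B3LYP-D3(BJ)/def2-SVP, and the result estimates its reaction energy at ωB97M-V/def2-TZVP; the margin is 1.3 kcal/mol (how far the span above reaches from its median); the margin is on the shift between the two levels alone, not on how accurate either level is. Applied to this step, the rule turns 26.2 kcal/mol into 27.5 kcal/mol (plus 1.3 kcal/mol); at ωB97M-V/def2-TZVP the calculation gives 27.4 kcal/mol; 0.1 kcal/mol apart, inside the margin.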